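Start with the groups, as any bench chemist reading a drawing does. In `[CH2:3]=[CH:8]CCCC/[CH:4]=[C:7](/[CH:9]=[CH2:5])CC#N`, C7 carries a methylene that bears a cyano group. C7 is double-bonded to C4 and joined by a single bond to C9, and C9 is double-bonded to the methylene end C5. C4 carries a chain of four methylene groups, and that chain ends at C8. C8 is double-bonded to C3, a second methylene end.

The step as drawn is `N#CC/[C:7](=[CH:4]\CCCC[CH:8]=[CH2:3])[CH:9]=[CH2:5]>>N#CC[C:7]1=[CH:9][CH2:5][CH2:3][C@@H:8]2CCCC[C@@H:4]21`.

Two bonds form, C4-C8 and C5-C3. C7-C9 rises to a double bond, while C4-C7, C9-C5 and C8-C3 each drop to a single bond. The product as drawn has two rings of six atoms: one holds C4, C7, C9, C5, C3 and C8, and the other holds C4, C8 and the four chain methylenes. The cyano-bearing methylene stays on C7.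

The step drawn here, read from left to right, is an intramolecular Diels-Alder reaction.

The saddle point and the minima on both sides were optimised at B3LYP-D3(BJ)/def2-SVP, and the saddle point has a cis ring fusion. Every other level here is a single point on those geometries. A chemist planning this ring closure wants a barrier, and a barrier always belongs to some level. How high is it at the level of the optimisation? How far does the number shift at each other level, and which way?

Unless something else is named, an energy here is an electronic energy at B3LYP-D3(BJ)/def2-SVP in the gas phase and a barrier is counted from the reactant at its lowest located minimum.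

Begin with the level that changes only the basis set, where from B3LYP-D3(BJ)/def2-SVP to B3LYP-D3(BJ)/6-31G(d)//B3LYP-D3(BJ)/def2-SVP the barrier, counted from the reactant at its lowest located minimum, moves by 0.0 kcal/mol: the two values count as about the same; both barriers are in electronic energy in the gas phase. Now keep that basis set and change the functional: with B3LYP-D3(BJ)/def2-SVP as the reference, M06-2X/6-31G(d)//B3LYP-D3(BJ)/def2-SVP gives a barrier, counted from the reactant at its lowest located minimum, that is 2.4 kcal/mol higher, in electronic energy in the gas phase. Two levels with a third functional remain. On the first of them, with B3LYP-D3(BJ)/def2-SVP as the reference, ωB97X-D/6-311+G(d,p)//B3LYP-D3(BJ)/def2-SVP gives a barrier, counted from the reactant at its lowest located minimum, that is 5.7 kcal/mol higher, in electronic energy in the gas phase. On the other, with B3LYP-D3(BJ)/def2-SVP as the reference, ωB97X-D/def2-SVP//B3LYP-D3(BJ)/def2-SVP gives a barrier, counted from the reactant at its lowest located minimum, that is 3.6 kcal/mol higher, in electronic energy in the gas phase.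

What are the barriers themselves? In the calculation, on the geometries optimised at B3LYP-D3(BJ)/def2-SVP, the saddle point's and those of the minima on both sides, the barrier in electronic energy above the reactant at its lowest located minimum in the gas phase comes to 20.3 kcal/mol at B3LYP-D3(BJ)/def2-SVP, 20.3 kcal/mol at B3LYP-D3(BJ)/6-31G(d), 22.7 kcal/mol at M06-2X/6-31G(d), 26.0 kcal/mol at ωB97X-D/6-311+G(d,p) and 23.9 kcal/mol at ωB97X-D/def2-SVP.

Now the whole step, from `C=CCCCC/C=C(/C=C)CC#N` to `N#CCC1=CCC[C@@H]2CCCC[C@H]12`, level by level in the same order. The calculation arrives at a reaction energy of -42.5 kcal/mol between the reactant and the product, each at its lowest located minimum, in electronic energy at B3LYP-D3(BJ)/def2-SVP in the gas phase. Next stands a reaction energy of -42.4 kcal/mol between the reactant and the product, each at its lowest located minimum, in electronic energy at B3LYP-D3(BJ)/6-31G(d)//B3LYP-D3(BJ)/def2-SVP in the gas phase. Then comes a reaction energy of -48.1 kcal/mol between the reactant and the product, each at its lowest located minimum, in electronic energy at M06-2X/6-31G(d)//B3LYP-D3(BJ)/def2-SVP in the gas phase. The third functional brings a reaction energy of -45.5 kcal/mol between the reactant and the product, each at its lowest located minimum, in electronic energy at ωB97X-D/6-311+G(d,p)//B3LYP-D3(BJ)/def2-SVP in the gas phase, and then a reaction energy of -50.7 kcal/mol between the reactant and the product, each at its lowest located minimum, in electronic energy at ωB97X-D/def2-SVP//B3LYP-D3(BJ)/def2-SVP in the gas phase.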